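Question: how does the addition of `C/[CH:4]=[CH:3]\[OH:5]` to `C[C:9](=[O:8])O` to give `CC(C=O)C(C)(O)O` run, how high is its barrier, and how far off was a forecast made from the structures alone?

On seeing the structures, the forecaster pictured one cyclic event through a ring of six atoms. The forecaster reasoned that the enol carbon would attack the carbonyl carbon of the acid while the enol proton would pass to the carbonyl oxygen. The forecaster argued that the hydroxyl group of the acid should weaken its carbonyl carbon as a target, so the barrier was expected to be raised by that. The forecaster held that the neutral, uncatalysed setting should add to the cost. The forecaster judged that the product should gain hardly any energy over the starting pair, so the transition state was expected to be late. From that lateness the new carbon-carbon contact was expected to be drawn in, though it should still exceed a single bond. The enol oxygen-hydrogen bond was expected to be visibly stretched.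

Now the structures themselves. On the naming, partner A is `C/[CH:4]=[CH:3]\[OH:5]`, which bears H5, C3, C4 and O5, and partner B is `C[C:9](=[O:8])O`, which bears O8 and C9. Reading the drawn reaction `C[C:9](O)=[O:8].C/[CH:4]=[CH:3]\[OH:5]>>C[C:9](O)([OH:8])[CH:4](C)[CH:3]=[O:5]`, C9-C4 forms, O8-H5 forms and O5-H5 breaks. C3-C4 drops to a single bond, C3-O5 rises to a double bond, and C9-O8 drops to a single bond. The atoms H5, O5, C3, C4, C9 and O8 make up the ring of six.

The orbitals of the two molecules come next, and the calculation finds that the gap from the HOMO of partner A to the LUMO of partner B at B3LYP-D3(BJ)/def2-SVP, 6.2 eV, is smaller than the gap from the HOMO of partner B to the LUMO of partner A at B3LYP-D3(BJ)/def2-SVP, 8.6 eV. On what the following figures mean, bond orders are Wiberg bond orders in the IAO basis and charges are IAO charges, at B3LYP-D3(BJ)/def2-SVP. As for the charge that passes between the two molecules, the calculation finds that partner A has given up 0.05 e of charge at the transition state.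

The geometry of the saddle point is the next matter. The calculation places C9-C4 at 2.22 Å and O8-H5 at 1.14 Å and O5-H5 at 1.29 Å at the transition state. For reference, the path starts with O5-H5 at 0.99 Å at the reactant end of the path and finishes with C9-C4 at 1.55 Å at the product end of the path. The calculation gives a C9-C4 bond order of 0.35 at the transition state, and for the proton it finds that at the transition state, O8-H5 and O5-H5 are about equally far along. Over all three bonds, the three forming and breaking bonds have made 52% of their change in bond order on average at the transition state. The calculation also gives a synchronicity of 0.86 at the transition state, and the path has a single stage. The saddle point has a single imaginary frequency of 926i cm-1. The motion along that mode is divided as follows: of the stretching of the three forming and breaking bonds in the imaginary mode, O5-H5 makes up 54%, and of the stretching of the three forming and breaking bonds in the imaginary mode, C9-C4 makes up 4%.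

The energies remain. As a convention, the level is ωB97M-V/def2-TZVP//B3LYP-D3(BJ)/def2-SVP in the gas phase and the energies are given in electronic energy, unless something else is named; a barrier is counted from the complex of the two partners. The calculation finds that on this one geometry the barrier in electronic energy above the complex of the two partners in the gas phase comes to 35.0 kcal/mol at B3LYP-D3(BJ)/def2-SVP, 34.5 kcal/mol at M06-2X/def2-TZVP and 36.4 kcal/mol at ωB97M-V/def2-TZVP. Between the ends of the path it gives a reaction energy of 2.2 kcal/mol in electronic energy between the minima at the two ends of the path at ωB97M-V/def2-TZVP//B3LYP-D3(BJ)/def2-SVP in the gas phase.

The verdicts can now be taken item by item. On the height of the climb, the blind forecast of 30.0 kcal/mol for the barrier in electronic energy above the complex of the two partners at ωB97M-V/def2-TZVP//B3LYP-D3(BJ)/def2-SVP in the gas phase came out 6.4 kcal/mol too low. On the place of the saddle point along the path, the blind forecast that the transition state would be late does not hold: the transition state is central. On the carbon-carbon contact, the blind forecast of 2.00 Å for C9-C4 at the transition state came out 0.22 Å too short. On the oxygen-hydrogen bond of the enol, the forecast of 1.20 Å for O5-H5 came out 0.09 Å too short, which counts as a hit.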